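In the step `CC1O[C:7](C)(C)[C:8]1(O)[OH:4]>>CC(O[CH:7](C)C)[C:8](O)=[O:4]`, the bonds to be made and broken are these: C7-H4 forms, O4-H4 breaks and C7-C8 breaks, while C8-O4 rises to a double bond. By its class are meant the steps of two public data sets, computed anew, that share its pattern of bonds formed, broken and changed in order between the same elements. The reactant is a neutral oxetane, a four-membered ring of one oxygen and three carbons. The ring oxygen is bonded to C7, which carries two methyl groups. C7 is bonded to C8, which carries two hydroxyl groups, one of them the group made up of O4 and H4; C8 is thus the carbon of a geminal diol. The fourth ring atom is a carbon bearing one methyl group and one hydrogen, and it links C8 back to the ring oxygen. This carbon, its methyl group and the ring oxygen carry no reacting label. C7 and C8 are neighbours in the ring, so C7-C8 is a ring bond, and its loss opens the oxetane. O4 and C7 are each bonded to C8 in the reactant, and H4 passes from one to the other: it is bonded to O4 in the reactant and to C7 in the product. At the saddle point the reacting atoms C7, C8, O4 and H4 form a ring of four atoms. The product is an open-chain isomer of the reactant, an ether and a carboxylic acid: C7 now bears the former H4, two methyl groups and the ether oxygen, which makes it the oxygen-bound carbon of an isopropyl group, and C8 is a carboxyl carbon with its double bond to O4 and the second hydroxyl group. Counted from the minimum at the reactant end of the path: electronic energies, gas phase, geometries from B3LYP-D3(BJ)/def2-SVP throughout. +0.4 kcal/mol: by so much this step's barrier moves from B3LYP/def2-SVP, 64.2 kcal/mol, to B3LYP-D3(BJ)/def2-SVP, 64.6 kcal/mol. The class's own record, 194 steps computed alike: a median move of 0.0 kcal/mol, eight of ten from -0.4 kcal/mol to +0.4 kcal/mol: this step lies at the upper edge of that span. The class's median move, 0.0 kcal/mol, is small: what counts on a next step of this class computed alike is the allowance: the barrier at B3LYP/def2-SVP with the median added came within 0.4 kcal/mol of the barrier at B3LYP-D3(BJ)/def2-SVP in eight of ten or more of these steps. This step's own sum, 64.2 kcal/mol, misses its barrier at B3LYP-D3(BJ)/def2-SVP by 0.4 kcal/mol: within the allowance; taken as it is, the barrier at B3LYP/def2-SVP misses that at B3LYP-D3(BJ)/def2-SVP by 0.4 kcal/mol; this step is itself among the 194 steps counted.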